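`N[C:1]1(N)[NH:6][CH2:7][CH2:3]1`

The bonds that change lie in a ring of four atoms: C1, C3, C7 and N6. In the reactant `N[C:1]1(N)[NH:6][CH2:7][CH2:3]1` these four atoms are the whole ring of the molecule. C1 carries two amino groups outside the ring, and it is bonded inside the ring to the methylene carbon C3 and to the nitrogen N6. N6 bears one hydrogen and is bonded to the other methylene carbon, C7. C3 and C7 are bonded to each other.

The products are `N[C:1](N)=[NH:6]` and `[CH2:7]=[CH2:3]`. To get there, C1-C3 breaks and C7-N6 breaks. These two bonds lie opposite each other in the ring. The two bonds that remain are those that hold each product in one piece: C3-C7 rises to a double bond, and C1-N6 rises to a double bond.

The drawn structures leave several things open. Do the two breaking bonds change together or one after the other? Where on the way does the transition state lie? How high is the barrier?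

Two conventions are needed for what comes next. For the bonds, by bond order is meant the Wiberg bond order in the IAO basis. For the energies, energies are given in electronic energy at B3LYP-D3(BJ)/def2-SVP in the gas phase, unless something else is named, and a barrier is counted from the minimum at the reactant end of the path.

The place to begin is the reactant end of the stretch, and the things to look at there are the two ring bonds that have to go. In the calculation, at 1% of the stretch of the path in which the bonds change the electronic energy at B3LYP-D3(BJ)/def2-SVP in the gas phase is 18.8 kcal/mol above the minimum at the reactant end of the path, with C1-C3 at 1.81 Å (bond order 0.85), C7-N6 at 1.46 Å (1.00).

The question of sequence comes next, and it concerns the same two bonds. The computed path settles it: along the path C7-N6 lags behind C1-C3.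

How do the two bonds stand at the saddle point itself? There, at the transition state, C7-N6 is less advanced than C1-C3.

Where does that saddle point lie? According to the calculation, the transition state lies at 40% of the stretch of the path in which the bonds change.

How high is it? The path's own top corresponds to a barrier in electronic energy above the minimum at the reactant end of the path at B3LYP-D3(BJ)/def2-SVP in the gas phase that comes to 49.4 kcal/mol. On the same geometries, a second level of theory gives a barrier in electronic energy above the minimum at the reactant end of the path at ωB97M-V/def2-TZVP//B3LYP-D3(BJ)/def2-SVP in the gas phase that comes to 53.5 kcal/mol.

What is left is the product end of the stretch. The things to look at are again the two distances across the former ring, from C1 to C3 and from C7 to N6, and the energy that belongs to them. For this end the calculation finds that at 100% of the stretch of the path in which the bonds change the electronic energy at B3LYP-D3(BJ)/def2-SVP in the gas phase is 9.4 kcal/mol above the minimum at the reactant end of the path, with C1-C3 at 3.19 Å (bond order 0.01), C7-N6 at 2.35 Å (0.10).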